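Which bonds have to be made and which broken, and between which labelled atoms? The reaction as drawn sets them out: `CO[c:3]1[cH:6][cH:1]c(=O)o[cH:7]1.C[C:9]#[C:5]C(F)(F)F>>CO[C:3]1=[CH:6][C@H:1]2C(=O)O[C@@H:7]1[C:9](C)=[C:5]2C(F)(F)F`. The step drawn here, read from left to right, is a Diels-Alder reaction of a 2-pyrone with an alkyne.

What are the two molecules? The pyrone `COc1ccc(=O)oc1` is a six-membered ring of five carbons and one oxygen, with a carbonyl group on the carbon next to the ring oxygen. The alkyne `C[C:9]#[C:5]C(F)(F)F` is a chain of four carbons with its triple bond between C5 and C9.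

What sits at the reacting atoms? With the pyrone ring written in alternating bonds, C1-C6 and C3-C7 are its carbon-carbon double bonds, and C1 and C7 are the ends of that diene. C1 bears a hydrogen and is bonded to the carbonyl carbon. C7 bears a hydrogen and is bonded to the ring oxygen. C3, the neighbour of C7, bears a methoxy group, and C6 bears a hydrogen. On the alkyne, C5 bears the trifluoromethyl group and C9 the methyl group.

Which bonds form? Two do: C1-C5 and C7-C9.

Which bonds change in order? C1-C6 and C3-C7 each drop to a single bond, C6-C3 rises to a double bond, and the triple bond C5-C9 becomes a double bond.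

What is new in the product `CO[C:3]1=[CH:6][C@H:1]2C(=O)O[C@@H:7]1[C:9](C)=[C:5]2C(F)(F)F`? It is bicyclic, with C1 and C7 as bridgeheads, each now bearing a hydrogen and a new carbon neighbour. Three two-atom bridges link them: C6-C3, C5-C9 and the ring ester unit.

Counted from the separated molecules: electronic energies, gas phase, geometries from B3LYP-D3(BJ)/def2-SVP throughout. At B3LYP-D3(BJ)/def2-SVP this step's barrier is 15.7 kcal/mol, at B3LYP-D3(BJ)/def2-TZVP 19.6 kcal/mol: a move by +3.9 kcal/mol. That move has a median of +3.7 kcal/mol in its class (163 steps computed alike) and runs from +2.9 kcal/mol to +4.6 kcal/mol in eight of ten: this step lies inside that span. The barrier at B3LYP-D3(BJ)/def2-SVP with the class's median added came within 0.9 kcal/mol of the barrier at B3LYP-D3(BJ)/def2-TZVP in eight of ten or more of these steps: allow for as much on a next step of the class. On this step itself 15.7 kcal/mol with the median added gives 19.4 kcal/mol, 0.2 kcal/mol from the 19.6 kcal/mol at B3LYP-D3(BJ)/def2-TZVP: within that allowance; taken as it is, the barrier at B3LYP-D3(BJ)/def2-SVP misses that at B3LYP-D3(BJ)/def2-TZVP by 3.9 kcal/mol; this step is itself among the 163 steps counted.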